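`Cl[C:5]#[N+:6][O-:1].COC(=O)[C:7](C(F)(F)F)=[O:8]>>COC(=O)[C@:7]1(C(F)(F)F)[O:1][N:6]=[C:5](Cl)[O:8]1`

`[CH:5]#[N+:6][O-:1].COC(=O)[C:7](C(F)(F)F)=[O:8]>>COC(=O)[C@:7]1(C(F)(F)F)[O:1][N:6]=[CH:5][O:8]1`

The two reactions shown share their class: either one, taken from left to right as drawn, is a 1,3-dipolar cycloaddition of a nitrile oxide to a carbonyl group.

Single change: the group on C5, a chlorine in the chloro member and a hydrogen in the hydrogen member. Left-hand side, for both members: two separate molecules. One is the nitrile oxide, a chain of three atoms with C5 triply bonded to N6 and N6 singly bonded to O1, formal plus on N6, formal minus on O1. The other is the carbonyl compound, with O8 doubly bonded to C7; C7 also carries a trifluoromethyl group and the ester group. Right-hand side: one molecule, with a five-membered ring running C5, N6, O1, C7, O8 and back to C5. New on this side are two bonds, C5-O8 and O1-C7, and the formal charges are gone. No bond between two labelled atoms is gone: O8-C7 drops to a single bond, and C5-N6 is drawn triple on the left and double on the right. Note for later: the changed group sits directly on C5, an atom whose bonds change, on each side. On the left, C5 is the end of the chain; on the right, C5 is the ring carbon between N6 and O8, with the group attached there.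

A reaction energy is, for both members, the difference between the separate, relaxed molecules of the two sides, left-hand side subtracted from right-hand side; lower means further towards the negative; at 1.0 kcal/mol or less apart, two reaction energies are too close to call; the four numbers rest on the structures optimised at B3LYP-D3(BJ)/def2-SVP, on which the harmonic frequencies are computed at the same level; the level B3LYP-D3(BJ)/def2-SVP and the gas phase are common to the four reaction energies; zero-point correction means adding, for each molecule, the energy that its harmonic vibrations keep at absolute zero.

The chloro member has a reaction energy of -42.1 kcal/mol in electronic energy, the hydrogen member one of -35.4 kcal/mol, so that the chloro member lies 6.7 kcal/mol lower.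

Taken in the zero-point-corrected energy, the reaction energy is -39.0 kcal/mol in the chloro member's case and -31.0 kcal/mol in the hydrogen member's: a difference of 8.0 kcal/mol, and the chloro member lies lower.

The difference, the hydrogen member's reaction energy less the chloro member's, is what a formal exchange would cost or give: the hydrogen member's reaction forwards together with the chloro member's backwards.

The shifts from electronic energy to the zero-point-corrected energy are +3.1 kcal/mol (the chloro member) and +4.4 kcal/mol (the hydrogen member); the difference between the two changes by 1.3 kcal/mol, from +6.7 kcal/mol to +8.0 kcal/mol.

Within the class (42 counted pairs from 42 reactions), the median shift of a reaction energy is 4.4 kcal/mol in size, the median change of a difference 1.2 kcal/mol; eight in ten differences change by 1.5 kcal/mol or less; a lower member is named in electronic energy in 40 pairs; in the zero-point-corrected energy that member stays lower in 40, gives way in none, and the call is too close in none; this pair is part of that count.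

On a further pair from this class, take the difference as it stands in electronic energy and use that value in the zero-point-corrected energy: eight pairs out of ten stay within 1.5 kcal/mol; the lower member stays the lower in 40 of 40 pairs that can be ranked; one reaction energy alone shifts by 4.4 kcal/mol in the median, at least double the 1.2 kcal/mol of a difference; what is measured is the change of the kind of energy, not the error of the harmonic treatment.

Held against that rule, this pair's difference changes by 1.3 kcal/mol, within the rule's 1.5 kcal/mol; in electronic energy as in the zero-point-corrected energy, the lower reaction energy belongs to the chloro member.

How often such an estimate holds was counted on some computed cases of the class; for further cases it may hold less often.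

With the geometries unchanged, a better level, ωB97M-V/def2-TZVP, gives electronic reaction energies of -50.1 kcal/mol for the chloro member and -42.1 kcal/mol for the hydrogen member.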